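`C/[C:9](C[C:2](=O)[NH2:6])=[N:8]\O`

Read off the drawing, the reactant `C/[C:9](=[N:8]\O)[CH2:7][C:2](N)=O` is a short chain with two functional ends. C9 carries a methyl group, is double-bonded to N8, and is tied to the methylene carbon C7. N8 bears a hydroxyl group. C7 is bonded to the carbonyl carbon C2, and C2 holds its oxygen and the amino nitrogen, which channel 2 labels N6.

Two channels are on offer from this one molecule, and both put a new bond between C2 and N8. In channel 1, `C/[C:9](=[N:8]\O)[CH2:7][C:2](N)=O>>C[C:9]([N:8](O)[C:2](N)=O)=[CH2:7]`, C2-N8 forms and C7-C2 breaks. In the product C7 is a terminal alkene carbon, double-bonded to C9, the C9-N8 double bond has become single, and N8 sits between C9, its hydroxyl group and the carbonyl carbon. The four reacting atoms C7, C9, N8 and C2 make a four-membered ring at the saddle point. In channel 2, `C/[C:9](C[C:2](=O)[NH2:6])=[N:8]\O>>C[C@@:9]1([NH2:6])C[C:2](=O)[N:8]1O`, C2-N8 forms, C9-N6 forms and C2-N6 breaks. The methylene carbon keeps both of its neighbours, so the product is a four-membered ring of C9, the methylene carbon, C2 and N8, with the amino group now on C9 beside the methyl group. The reacting atoms here are C9, N6, C2 and N8, again four in a ring.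

From the structures alone, the forecaster reasoned that both four-centre arrangements should cost a great deal. The forecaster thought that channel 1 needs fewer bond changes, and that attack of N8 on the carbonyl carbon should soften its cost. For channel 2 it reasoned that the amino nitrogen would be a poor leaving group, and that the small ring would burden both the saddle point and the product with nothing gained in conjugation. The forecaster expected that channel 1 would have the lower barrier.

Now the two saddle points, one picture each. For channel 1 the calculation gives C2-N8 at 1.64 Å and C7-C2 at 2.05 Å at the transition state of channel 1. For channel 2 the calculation gives C9-N6 at 1.59 Å and C2-N8 at 2.14 Å and C2-N6 at 1.67 Å at the transition state of channel 2. A word on definitions before asking how far the bonds have come: the bond orders are of Wiberg's kind, in the IAO basis and the charges are IAO charges, at B3LYP-D3(BJ)/def2-SVP on the data set's geometries. On the two forming bonds of channel 2: at the transition state of channel 2, C2-N8 is less advanced than C9-N6. On the amino group's two partners: C9-N6 is further along than C2-N6 at the transition state of channel 2. The charges on the two atoms that part in channel 1 come out as 0.46 e on C2 at the transition state of channel 1 and -0.47 e on C7. In channel 2 the calculation puts -0.36 e on N6 at the transition state of channel 2 and -0.35 e on N8. On where each saddle point stands between its two sides: the transition state is central in both channels.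

Next come the energies, and their convention is this: what follows is electronic energy at B3LYP-D3/TZVP in the gas phase wherever nothing else is named, with each barrier counted from the reactant as the data set optimised it on its own. The energies are the RGD1 data set's own, at B3LYP-D3/TZVP; the set assigned each saddle point to its reaction with a trained classifier and reports no path followed from any of them at a DFT level; bond orders and charges are ours, at B3LYP-D3(BJ)/def2-SVP on the data set's geometries. On the two barriers: the blind forecast that channel 1 would have the lower barrier holds: the barrier in electronic energy at B3LYP-D3/TZVP in the gas phase (above the reactant as the data set optimised it on its own) on channel 2, 76.4 kcal/mol, is higher than that on channel 1, 63.2 kcal/mol. As the calculation has it, the barrier in electronic energy at B3LYP-D3/TZVP in the gas phase (above the reactant as the data set optimised it on its own) of channel 2 lies 13.2 kcal/mol above that of channel 1. On the size of that gap: the blind forecast of 12.0 kcal/mol for the gap by which channel 1 would lie below the other, both barriers taken in electronic energy at B3LYP-D3/TZVP in the gas phase (above the reactant as the data set optimised it on its own), came out 1.2 kcal/mol too small, which counts as a hit. With both barriers in hand, channel 1 is favoured over channel 2, of the channels that the data set holds from this reactant. On the product sides, the reaction energy in electronic energy at B3LYP-D3/TZVP in the gas phase (between the molecules of the two sides, each as the data set optimised it on its own) on channel 2, 25.3 kcal/mol, is higher than that on channel 1, 12.6 kcal/mol.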